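Shown `C(Nc1nc2[nH]ncc2c(Nc2ccc(cc2)F)n1)[CH:8]=[CH2:3].[N+:7](#[C:4]c1ccc(cc1)F)[O-:2]>>Fc1ccc(Nc2nc(nc3c2cn[nH]3)NC[C@H:8]2[O:2][N:7]=[C:4]([CH2:3]2)c2ccc(cc2)F)cc1`, the forecaster thought at once of a single step in which both new bonds form at unequal rates. In kind, the step is a cycloaddition of a nitrile oxide to a terminal alkene. The forecaster was shown the structures, the bonds that change, the method and the questions, but no number.

A synthetic chemist reads the drawing the plain way. The substrate carries a side chain that ends in a double bond, C8 to the terminal methylene C3. In the fluorophenyl nitrile oxide, C4 bears the fluorophenyl ring and is triple-bonded to N7, and N7 is joined to O2, which carries the negative formal charge. C3-C4 and C8-O2 are the two bonds that form. In the product, C4 is double-bonded to N7, and C3 and C8 are joined by a single bond. The product has a new five-membered ring.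

The forecaster reasoned that C3-C4 would form faster, with the main orbital overlap there and no substituent in the way at C3. The forecaster expected C8-O2 to be the slower bond, with the substituent on C8 and the oxygen end of the nitrile oxide bonding later. The forecaster assumed that both distances would stand well above their product values.

On the energy, the forecaster judged the alkene to be unactivated, with only a weak pull from the aminomethyl group and no conjugation. It thought the fluorine on the aryl ring would change the electronics very little. It expected a barrier close to that of a simple aryl nitrile oxide adding to a terminal alkene. The forecaster reasoned that the large substrate would hold the nitrile oxide in close contact, and that some of this contact would be lost at the saddle point. The forecaster concluded that this loss would add to the barrier.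

Now for what the step asks in energy. The neural network potential OrbMol v2 produced both geometries and energies. The potential aims to copy ωB97M-V with def2-TZVPD. A small network trained on similar steps at the potential's target DFT level corrected both geometries and energies. The zero is the partners' complex, in gas-phase electronic energy. The climb to the transition state comes out as a barrier of 19.4 kcal/mol. The blind forecast of 16.0 kcal/mol for the barrier lay 3.4 kcal/mol too low. For the step as a whole, the computation yields an energy change of -48.4 kcal/mol between the minima at either end. The barrier starts from a single conformer and arrangement of the partners, and a lower one may exist.

Next, the bonds themselves. The charges and the Wiberg bond orders come from GFN2-xTB. The two new bonds show C3-C4 with a bond order of 0.26 at the saddle and C8-O2 with a bond order of 0.18. Of the bonds present in the reactants, the same picture has C3-C8 with a bond order of 1.70, C4-N7 with a bond order of 2.07 and N7-O2 with a bond order of 1.37.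

On to distances. The finished ring has C3-C4 of length 1.51 Å at the path's product end and C8-O2 at 1.44 Å at the end of the path. The computed saddle point shows a C3-C4 length of 2.16 Å. The guess of 2.23 Å for C3-C4 turned out 0.07 Å too long. Its partner bond in the ring shows a C8-O2 distance of 2.31 Å at the transition state. The forecast of 2.43 Å for C8-O2 came out 0.12 Å too long.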